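`C[C:4](C)=[CH2:7].C[CH2:9][CH2:1]N`

I start with what is drawn. The amine `C[CH2:9][CH2:1]N` carries its amino group on C1, and C9, next to C1, carries a methyl group. The other partner is an alkene with its double bond between C4 and C7. In the methyl member that alkene is `[CH2:7]=[C:4](C)C`, with two methyl groups on C4. In the hydrogen member it is `[CH2:7]=[CH:4]C`, with one methyl group and one hydrogen on C4. C7 is a methylene end in both.

Now the bonds. Two bonds form, C4-H1 and C7-H9. Two break, H1-C1 and H9-C9. C1-C9 rises to a double bond and C4-C7 drops to a single bond. The reacting atoms make a ring of six atoms at the transition state. The amine ends as `C/C=C\N`. The alkene ends as `C[CH:4](C)[CH3:7]` in the methyl member and `C[CH2:4][CH3:7]` in the hydrogen member. The one change sits on C4, an atom that gains a bond. I commit to C4 as the place to watch.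

What would that change do? The forecaster reasoned that the extra methyl group would get in the way of the amine fragment in the compact ring. It reasoned that methyl groups should push electron density toward C4 and make it a poorer landing site for a hydride-like hydrogen. It thought the doubly substituted alkene would start out more stabilized and release less driving force along the path. The forecaster expected the hydrogen member to have the lower barrier. It guessed a definite gap between the two as well.

Unless something else is named, an energy here is an electronic energy at ωB97M-V/def2-TZVP on geometries from B3LYP-D3(BJ)/def2-SVP in the gas phase, and a barrier is counted from the complex of the two partners. On the order of the two barriers, the blind forecast that the hydrogen member would have the lower barrier holds: the barrier in electronic energy above the complex of the two partners at ωB97M-V/def2-TZVP//B3LYP-D3(BJ)/def2-SVP in the gas phase for the methyl member, 56.3 kcal/mol, is higher than that for the hydrogen member, 53.8 kcal/mol. The blind forecast of 2.5 kcal/mol for the gap by which the hydrogen member would lie below the other, both barriers taken in electronic energy above the complex of the two partners at ωB97M-V/def2-TZVP//B3LYP-D3(BJ)/def2-SVP in the gas phase, came out exactly right, which counts as a hit. In the calculation, with the second methyl group in place on C4, the barrier in electronic energy above the complex of the two partners at ωB97M-V/def2-TZVP//B3LYP-D3(BJ)/def2-SVP in the gas phase of the methyl member lies 2.5 kcal/mol above that of the hydrogen member.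

Now I look at each transition state. The change stands on C4. The bond to ask about is C4-H1, and I hold it against C7-H9 at the methylene end. On the methyl side, C7-H9 at the transition state of the methyl member, 1.49 Å, is longer than C4-H1, 1.31 Å. On the hydrogen side, C4-H1 at the transition state of the hydrogen member, 1.31 Å, is shorter than C7-H9, 1.50 Å.

H1 travels from C1 to C4. I look at H1-C1 next. For the methyl side, H1-C1 at the transition state of the methyl member, 1.44 Å, is shorter than C7-H9, 1.49 Å. For the hydrogen side, H1-C1 at the transition state of the hydrogen member, 1.44 Å, is shorter than C7-H9, 1.50 Å.

H9 travels from C9 to C7. The remaining bond is H9-C9. Here H1-C1 at the transition state of the methyl member, 1.44 Å, is longer than H9-C9, 1.30 Å. Then H1-C1 at the transition state of the hydrogen member, 1.44 Å, is longer than H9-C9, 1.29 Å.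

Now I ask how far each bond has come. The bond orders are of Wiberg's kind, in the IAO basis, at B3LYP-D3(BJ)/def2-SVP. The two members are about the same in the C4-H1 distance, the C7-H9 distance, the H1-C1 distance, the H9-C9 distance, the share of its change in bond order that C4-H1 has made, the share of its change in bond order that C7-H9 has made, the share of its change in bond order that H1-C1 has made and the share of its change in bond order that H9-C9 has made, all at the transition state. Within the hydrogen member I can name the bond to watch: at the transition state of the hydrogen member, C4-H1 is further along than C7-H9. Likewise, C4-H1 is further along than H9-C9 at the transition state of the hydrogen member. As for the place of the saddle point on the path, the transition state is central in both members.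

Where does the step end? The reaction energy in electronic energy between the minima at the two ends of the path at ωB97M-V/def2-TZVP//B3LYP-D3(BJ)/def2-SVP in the gas phase for the hydrogen member, -6.7 kcal/mol, is lower than that for the methyl member, -4.0 kcal/mol.

I close with the barriers from the method that built the geometries. The calculation gives a 47.5 kcal/mol barrier in electronic energy above the complex of the two partners at B3LYP-D3(BJ)/def2-SVP in the gas phase for the methyl member. Beside it stands a 45.5 kcal/mol barrier in electronic energy above the complex of the two partners at B3LYP-D3(BJ)/def2-SVP in the gas phase for the hydrogen member.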